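Groups at the reacting atoms, straight off the drawing: `C1CCC(C[CH2:9][N+:1]#[C-:6])C1>>C1CCC(C[CH2:9][C:6]#[N:1])C1`. As drawn, from left to right, this step is a rearrangement of an isocyanide to a nitrile. Three atoms carry labels. C9 is a methylene carbon: two hydrogens, a bond to N1, and a bond to an unlabelled methylene carbon. That neighbouring methylene links on to a ring carbon of the cyclopentane. N1 bears C9 and a triple bond to C6, and it carries the formal plus charge. C6 is the end atom of the molecule: it bears the triple bond to N1 and the formal minus charge, with no hydrogen on it. Reading the reactant `[C-]#[N+]CCC1CCCC1` as a whole, then: a cyclopentane with a two-carbon chain on one ring carbon, and the isocyanide group at the end of that chain, attached through its nitrogen.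

The ring is five carbons joined by single bonds. It holds no label, and nothing in it changes between the two sides of the drawing. The same goes for the unlabelled methylene of the chain. Both sides hold the same atoms.

Note for later: one bond breaks and one forms. C9-N1 breaks. C9-C6 forms. A triple bond joins the same two atoms, N1 and C6, on both sides; what alters is which of them holds C9. In the product `[N:1]#[C:6][CH2:9]CC1CCCC1` the new bond is C9-C6: C6 now bears C9 and the triple bond, N1 is the end atom with the triple bond alone, and neither atom carries a formal charge.

Counted from the reactant at its lowest located minimum: electronic energies, gas phase, geometries from B3LYP-D3(BJ)/def2-SVP throughout. Between B3LYP-D3(BJ)/def2-SVP and B3LYP-D3(BJ)/def2-TZVP this step's barrier moves by -3.2 kcal/mol: from 43.1 kcal/mol to 39.9 kcal/mol. Its class, 192 steps computed alike, has a median of -2.8 kcal/mol for that change, with eight of ten from -3.4 kcal/mol to -2.5 kcal/mol: this step lies inside that span. A next step of this class computed alike: its barrier at B3LYP-D3(BJ)/def2-SVP plus the class's median, give or take 0.6 kcal/mol, is what to expect at B3LYP-D3(BJ)/def2-TZVP: it held in eight of ten or more of these steps. Tried on this step: 40.3 kcal/mol expected, 39.9 kcal/mol found at B3LYP-D3(BJ)/def2-TZVP: off by 0.4 kcal/mol, inside the allowance.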